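On seeing `C/[C:6](=[CH:7]/[C:1](C(F)(F)F)=[O:8])[O:3][C:2](=O)c1cccc(Cl)c1>>C[C:6](/[CH:7]=[C:1](/C(F)(F)F)[O:8][C:2](=O)c1cccc(Cl)c1)=[O:3]`, the forecaster pictured one cyclic movement, and it reasoned that C2 would pass from O3 to O8 through a roughly tetrahedral carbon. As drawn, from left to right, this step is a 1,5-shift of an acyl group between the two oxygens of an enol ester of a 1,3-dicarbonyl compound.

The drawing shows a chlorinated aryl ring on C2 and the trifluoromethyl group on C1, next to O8. What has to be known before anything can be estimated? One must ask how readily C2 takes up an oxygen, how readily O8 gives up its electrons, and how the two ends of the step compare. The forecaster reasoned that the chloro substituent would make C2 somewhat more electrophilic. It argued that the trifluoromethyl group would make O8 a weak nucleophile, and that the new bond would cost more to form. It also argued that the same group should destabilize the ketone on that side, and that the product should be at least as stable as the reactant. With the two ends close to even, the transition state should sit near the middle of the path. Both partial bonds were expected to be long and of similar length, and the forming bond should be slightly shorter because the weak nucleophile would have to approach closely. The forecaster reasoned that the barrier should be that of a cyclic transfer between oxygens at a well-activated acyl carbon.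

Each of these points needs its own answer from the calculation. Where do the two partial bonds start and end? The reference values are O3-C2 at 1.39 Å at the reactant end of the path and O8-C2 at 1.39 Å at the product end of the path. The optimised saddle point has O8-C2 at 1.78 Å at the transition state. The forecast of 1.88 Å for O8-C2 was 0.10 Å too long, which counts as a hit. Its partner stands at O3-C2 at 1.78 Å. For that bond, the forecast of 1.95 Å for O3-C2 was 0.17 Å too long. O8-C2 at the transition state, 1.78 Å, and O3-C2, 1.78 Å, are about the same.

Distances alone leave open how far the bonding has moved, and a definition is needed for that question: charges are IAO charges and bond orders are Wiberg bond orders in the IAO basis, at B3LYP-D3(BJ)/def2-SVP. The two partial bonds show O8-C2 with a bond order of 0.44 at the transition state and O3-C2 with a bond order of 0.44. What is happening in the chain that links the two oxygens? Its carbon-carbon bonds show C1-C7 with a bond order of 1.41 and C7-C6 with a bond order of 1.29, and its carbon-oxygen bonds show C6-O3 with a bond order of 1.45 and O8-C1 with a bond order of 1.41. Measured against the two ends of the path, O8-C2 stands at 45% of its change in bond order, and O3-C2 stands at 55% of its change in bond order. The two forming and breaking bonds have made 50% of their change in bond order on average, with a synchronicity of 0.91 at the transition state. As to the look of the saddle point, the blind forecast that the transition state would be central holds: this is a central transition state.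

What do the atoms that trade the bond carry? The migrating carbon shows 0.52 e on C2 at the reactant end of the path and 0.54 e on C2 at the transition state. The oxygen being left shows -0.32 e on O3 at the reactant end of the path and -0.38 e on O3 at the transition state. The receiving oxygen shows -0.38 e on O8 at the reactant end of the path and -0.38 e on O8 at the transition state. Does the path pause anywhere between its two ends? Along the path the bonds change in one stage.

The cost remains, and its terms have to be fixed before any energy is quoted: the level is ωB97M-V/def2-TZVP//B3LYP-D3(BJ)/def2-SVP in the gas phase and the energies are given in electronic energy, unless something else is named; a barrier is counted from the minimum at the reactant end of the path. How do the two ends compare? The calculation arrives at a reaction energy in electronic energy between the minima at the two ends of the path at ωB97M-V/def2-TZVP//B3LYP-D3(BJ)/def2-SVP in the gas phase that comes to 0.1 kcal/mol. What does a surrounding medium do to the climb? Going from the gas phase to a conductor-like polarizable continuum model of acetonitrile at B3LYP-D3(BJ)/def2-SVP, in electronic energy, moves the barrier, counted from the reactant at its lowest located minimum, by 0.8 kcal/mol, which counts as about the same. The other medium can be tested too: going from the gas phase to a conductor-like polarizable continuum model of toluene at B3LYP-D3(BJ)/def2-SVP, in electronic energy, moves the barrier, counted from the reactant at its lowest located minimum, by 0.4 kcal/mol, which counts as about the same. How high is the climb itself, and how much does the answer depend on the method? With the saddle point and the minima on both sides kept as optimised at B3LYP-D3(BJ)/def2-SVP, the barrier in electronic energy above the minimum at the reactant end of the path in the gas phase comes to 15.8 kcal/mol at B3LYP-D3(BJ)/def2-SVP, 15.8 kcal/mol at B3LYP-D3(BJ)/def2-TZVP, 20.1 kcal/mol at M06-2X/6-311+G(d,p), 20.0 kcal/mol at M06-2X/6-31G(d) and 17.8 kcal/mol at ωB97M-V/def2-TZVP. The blind forecast of 27.0 kcal/mol for the barrier in electronic energy above the minimum at the reactant end of the path at ωB97M-V/def2-TZVP//B3LYP-D3(BJ)/def2-SVP in the gas phase was 9.2 kcal/mol too high.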